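Start with what sits on the reacting atoms, as drawn in `C=[C:4](C)[N:2](O)[N:8]=[O:1]>>C=[C:4](C)[O:1]/[N:8]=[N:2]/O`. C4 carries a methyl group and a methylene end, and it is bonded to N2. N2 carries a hydroxyl group and is joined to N8. N8 and O1 make up a nitroso group. On the right of the arrow C4 sits on O1, O1 sits on N8, and N8 is double-bonded to N2, which still holds its hydroxyl group. C4-O1 forms and N2-C4 breaks. N2-N8 rises to a double bond, and N8-O1 drops to a single bond. At the transition state the reacting atoms form a ring of four atoms.

The forecaster reasoned that a ring this small gives poor orbital overlap. A shift through such a ring should therefore cost a lot of energy. The forecaster thought the lone pairs on N2 and O1 would soften that cost somewhat. It reasoned that O1 could push a lone pair toward C4. The forecaster judged a split into free ions or radicals to be unattractive. A lone methyl group should do too little to carry a charge at C4. The shift should therefore run in one stage. The carbon-oxygen bond should form as the carbon-nitrogen bond breaks, so the two would change together. The transition state should sit roughly midway between the two ends.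

Now the calculation. The level is B3LYP-D3(BJ)/def2-SVP in the gas phase and the energies are given in electronic energy, unless something else is named; a barrier is counted from the minimum at the reactant end of the path. The bond orders are of Wiberg's kind, in the IAO basis. The two bonds to look at are C4-O1 and N2-C4. 1% into the stretch of the path in which the bonds change, the electronic energy at B3LYP-D3(BJ)/def2-SVP in the gas phase stands at 8.7 kcal/mol above the minimum at the reactant end of the path; C4-O1 is 2.51 Å long (bond order 0.01), N2-C4 is 1.45 Å long (0.94).

Where does the transition state lie? The transition state comes at 59% of the stretch of the path in which the bonds change. The blind forecast that the transition state would be central holds: judged by how far the bond changes have come, the transition state is central. The top of the climb is the next stop for C4-O1 and N2-C4. 59% into the stretch of the path in which the bonds change, the electronic energy at B3LYP-D3(BJ)/def2-SVP in the gas phase stands at 47.8 kcal/mol above the minimum at the reactant end of the path; C4-O1 is 1.98 Å long (bond order 0.40), N2-C4 is 1.92 Å long (0.44). At 59% of that stretch the path is not yet at its end: the energy there lies 49.1 kcal/mol above the minimum at the product end of the path. The calculation reports a reaction energy in electronic energy between the minima at the two ends of the path at B3LYP-D3(BJ)/def2-SVP in the gas phase that comes to -1.3 kcal/mol.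

How high is the climb? It comes out as a 47.8 kcal/mol barrier in electronic energy above the minimum at the reactant end of the path at B3LYP-D3(BJ)/def2-SVP in the gas phase. Beside it stands a 45.9 kcal/mol barrier in electronic energy above the minimum at the reactant end of the path at ωB97M-V/def2-TZVP//B3LYP-D3(BJ)/def2-SVP in the gas phase. The blind forecast of 38.0 kcal/mol for the barrier in electronic energy above the minimum at the reactant end of the path at B3LYP-D3(BJ)/def2-SVP in the gas phase was 9.8 kcal/mol too low.

How do C4-O1 and N2-C4 compare in their timing? N2-C4 is half changed at 53% of the stretch of the path in which the bonds change, and C4-O1 is half changed at 63% of that stretch. At the transition state, N2-C4 is further along than C4-O1. On the sequence, the blind forecast that the two bonds would change together along the path has the numbers leaning against it: they put N2-C4 ahead, though not by enough on every measure for a firm call. The forecast that the path would run in one stage holds: along the path the bonds change in one stage.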